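`CC(C)(C)Oc1cccc(-[c:8]2[n:2][s:6][c:3](=O)[o:9]2)c1`

I read the ring first. It has five members: C8, N2, S6, C3 and O9. C8 carries the aryl group, and that aryl ring bears a tert-butoxy group meta to C8. C8 is also bonded to N2 and O9. N2 stands between C8 and S6. C3 is the carbonyl carbon, flanked by S6 and O9. So O9 bridges the two ring carbons. The tert-butoxy group stands on no changing bond.

I write the step down as drawn: `CC(C)(C)Oc1cccc(-[c:8]2[n:2][s:6][c:3](=O)[o:9]2)c1>>CC(C)(C)Oc1cccc([C:8]#[N+:2][S-:6])c1.O=[C:3]=[O:9]`.

As drawn, from left to right, this step is a loss of carbon dioxide from a 1,3,4-oxathiazol-2-one to a nitrile sulfide.

Now the bonds. C8-O9 breaks and S6-C3 breaks. C3 and O9 leave with the carbonyl oxygen as carbon dioxide. The aryl group stays with C8, N2 and S6.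

The forecaster reasoned that S6-C3 would be the softer bond. It thought the carbonyl at C3 would help by wanting to become carbon dioxide. It reasoned that sulfur would carry the developing negative charge comfortably. It thought the bond at C8 would be stiffer. The forecaster expected S6-C3 to change first and C8-O9 to change second. It pictured one concerted event with no intermediate. The forecaster assumed the products would lie above the reactant, so the transition state should sit late. The forecaster also guessed a figure for the barrier.

I walk the path now, from the reactant end.

Energies are given in electronic energy at B3LYP-D3(BJ)/def2-SVP in the gas phase, unless something else is named, and a barrier is counted from the minimum at the reactant end of the path.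

The bond orders are of Wiberg's kind, in the IAO basis and the charges are IAO charges.

I watch C8-O9 and S6-C3: 1% into the stretch of the path in which the bonds change, the electronic energy at B3LYP-D3(BJ)/def2-SVP in the gas phase stands at 6.2 kcal/mol above the minimum at the reactant end of the path; C8-O9 is 1.46 Å long (bond order 0.95), S6-C3 is 1.83 Å long (0.99).

Where does the transition state lie? The transition state lies at 46% of the stretch of the path in which the bonds change.

How high is it? The calculation gives a barrier of 32.4 kcal/mol in electronic energy above the minimum at the reactant end of the path at B3LYP-D3(BJ)/def2-SVP in the gas phase. Beside it stands a barrier of 39.7 kcal/mol in electronic energy above the minimum at the reactant end of the path at ωB97M-V/def2-TZVP//B3LYP-D3(BJ)/def2-SVP in the gas phase.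

On the height, the blind forecast of 34.0 kcal/mol for the barrier in electronic energy above the minimum at the reactant end of the path at B3LYP-D3(BJ)/def2-SVP in the gas phase lies 1.6 kcal/mol over the calculated value and counts as a hit.

The blind forecast that the transition state would be late holds: judged by how far the bond changes have come, the transition state is late.

Do the two bonds change together or one after the other? The forecast that S6-C3 would change before C8-O9 along the path does not hold: along the path C8-O9 changes before S6-C3.

I want each bond on its own. C8-O9 is half changed at 30% of the stretch of the path in which the bonds change. S6-C3 is half changed at 49% of that stretch. At the saddle point itself, at the transition state, S6-C3 is less advanced than C8-O9.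

How many stages does the path have? The blind forecast that the path would run in one stage holds: along the path the bonds change in one stage.

I return to C8-O9 and S6-C3: 50% into the stretch of the path in which the bonds change, the electronic energy at B3LYP-D3(BJ)/def2-SVP in the gas phase stands at 32.3 kcal/mol above the minimum at the reactant end of the path; C8-O9 is 2.11 Å long (bond order 0.22), S6-C3 is 2.19 Å long (0.51).

The point at 50% of that stretch is not the path's end: its energy stands 25.0 kcal/mol above the minimum at the product end of the path. That leaves a reaction energy in electronic energy between the minima at the two ends of the path at B3LYP-D3(BJ)/def2-SVP in the gas phase that comes to 7.3 kcal/mol.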